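How high is the barrier of the step `O=[N+]([O-])/[CH:9]=[CH:1]/[CH:4]=[CH2:5].c1cncc(C[CH:6]=[O:7])c1>>O=[N+]([O-])[C@@H:9]1[CH:1]=[CH:4][CH2:5][O:7][C@H:6]1Cc1cccnc1`, and how far does the number differ from level to level?

C9-C6 and C5-O7 have to be made: these are the two new bonds. Nothing comes apart as drawn, but C6-O7 drops to a single bond, as do C9-C1 and C4-C5, while C1-C4 rises to a double bond. C9 carries the nitro group, C5 is a methylene end, and C6 is the aldehyde carbon, which also bears the methylene link to the pyridine ring. The product ring runs through C9, C1, C4, C5, O7 and C6, six atoms in all. As drawn, from left to right, this step is a hetero-Diels-Alder reaction of a diene with a heterodienophile.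

The saddle point is exo, and there the reacting atoms form a ring of six atoms. It and the minima on both sides were optimised at B3LYP-D3(BJ)/def2-SVP in the gas phase, and every other level here is a single point on those structures. What does going to each of those levels do to the barrier, and what height stands at each?

For all that comes now, unless something else is named, an energy here is an electronic energy at B3LYP-D3(BJ)/def2-SVP in the gas phase and a barrier is counted from the separated molecules.

Taking to begin with the level that shares its functional's name, from B3LYP-D3(BJ)/def2-SVP to B3LYP/6-31G(d)//B3LYP-D3(BJ)/def2-SVP the barrier, counted from the separated molecules, rises by 10.9 kcal/mol (this shift includes the effect of dropping the dispersion correction); both barriers are in electronic energy in the gas phase. A different name comes next, and from B3LYP-D3(BJ)/def2-SVP to PBE0-D3(BJ)/def2-TZVP//B3LYP-D3(BJ)/def2-SVP the barrier, counted from the separated molecules, rises by 2.6 kcal/mol; both barriers are in electronic energy in the gas phase. Third in the run, from B3LYP-D3(BJ)/def2-SVP to M06-2X/def2-TZVP//B3LYP-D3(BJ)/def2-SVP the barrier, counted from the separated molecules, rises by 6.4 kcal/mol; both barriers are in electronic energy in the gas phase. Among the names that begin with omega, from B3LYP-D3(BJ)/def2-SVP to ωB97X-D/6-311+G(d,p)//B3LYP-D3(BJ)/def2-SVP the barrier, counted from the separated molecules, rises by 6.5 kcal/mol; both barriers are in electronic energy in the gas phase. For the other of those names, from B3LYP-D3(BJ)/def2-SVP to ωB97M-V/def2-TZVP//B3LYP-D3(BJ)/def2-SVP the barrier, counted from the separated molecules, rises by 6.7 kcal/mol; both barriers are in electronic energy in the gas phase.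

Now the heights themselves, in the same order. The starting point of the run is a 14.6 kcal/mol barrier in electronic energy above the separated molecules at B3LYP-D3(BJ)/def2-SVP in the gas phase. The calculation then has a 25.5 kcal/mol barrier in electronic energy above the separated molecules at B3LYP/6-31G(d)//B3LYP-D3(BJ)/def2-SVP in the gas phase. Next in the order stands a 17.2 kcal/mol barrier in electronic energy above the separated molecules at PBE0-D3(BJ)/def2-TZVP//B3LYP-D3(BJ)/def2-SVP in the gas phase. The third entry is a 21.0 kcal/mol barrier in electronic energy above the separated molecules at M06-2X/def2-TZVP//B3LYP-D3(BJ)/def2-SVP in the gas phase. The two omega names close the run, one with a 21.1 kcal/mol barrier in electronic energy above the separated molecules at ωB97X-D/6-311+G(d,p)//B3LYP-D3(BJ)/def2-SVP in the gas phase. The other has a 21.3 kcal/mol barrier in electronic energy above the separated molecules at ωB97M-V/def2-TZVP//B3LYP-D3(BJ)/def2-SVP in the gas phase.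

And what of the step as a whole, from the aldehyde and the nitro compound to the ring? The run opens with a reaction energy of -28.0 kcal/mol in electronic energy between the separate, relaxed molecules of the two sides at B3LYP-D3(BJ)/def2-SVP in the gas phase. In the same order comes a reaction energy of -18.1 kcal/mol in electronic energy between the separate, relaxed molecules of the two sides at B3LYP/6-31G(d)//B3LYP-D3(BJ)/def2-SVP in the gas phase. Then stands a reaction energy of -29.7 kcal/mol in electronic energy between the separate, relaxed molecules of the two sides at PBE0-D3(BJ)/def2-TZVP//B3LYP-D3(BJ)/def2-SVP in the gas phase. The third entry here is a reaction energy of -28.8 kcal/mol in electronic energy between the separate, relaxed molecules of the two sides at M06-2X/def2-TZVP//B3LYP-D3(BJ)/def2-SVP in the gas phase. One omega name has a reaction energy of -28.1 kcal/mol in electronic energy between the separate, relaxed molecules of the two sides at ωB97X-D/6-311+G(d,p)//B3LYP-D3(BJ)/def2-SVP in the gas phase. The other closes with a reaction energy of -28.9 kcal/mol in electronic energy between the separate, relaxed molecules of the two sides at ωB97M-V/def2-TZVP//B3LYP-D3(BJ)/def2-SVP in the gas phase.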